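How big a hurdle separates this charged ylide from its neutral isomer? Here is the step as drawn: `FC(F)(F)c1ccc([N+:2](=[CH2:4])[CH-:3]/[CH:8]=[CH:9]\[CH3:10])cc1>>FC(F)(F)c1ccc([N:2]([CH3:4])/[CH:3]=[CH:8]\[CH:9]=[CH2:10])cc1`.

The step drawn here, read from left to right, is a [1,6] shift of hydrogen from a methyl group, cis to the dipole on the far carbon of the vinyl group, to the methylene end of a vinyl azomethine ylide, giving an N-methyl-1-aminodiene.

Start with the left-hand structure. N2 carries the positive charge and holds three groups: an aryl ring with a trifluoromethyl group opposite the nitrogen, a double bond to the methylene carbon C4, and the carbon C3, which carries the negative charge. C3 is bonded to C8, C8 is double-bonded to C9, and C9 is bonded to the methyl carbon C10. Only one atom changes partners: H10-C10 breaks and H10-C4 forms. The skeleton has to reorganise as well. C10-C9 rises to a double bond, and so does C8-C3. C9-C8 drops to a single bond, and so does N2-C4. The charges on N2 and C3 are gone on the right-hand side.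

Now for the distance H10 has to cover. The ylide has H10-C10 measuring 1.12 Å at the reactant end of the path, and the amine has H10-C4 measuring 1.10 Å at the product end of the path. The optimised saddle structure has 1.58 Å for H10-C4 and 1.24 Å for H10-C10 at the transition state.

Those lengths need a second yardstick, and one note comes with it: the charges are IAO charges and the bond orders are of Wiberg's kind, in the IAO basis, at B3LYP-D3(BJ)/def2-SVP. How far has each bond to H10 come? H10-C4 has covered 27% of the way to its product bond order at the transition state. H10-C10 has covered 29% of the way to its product bond order. Which of the two has come further? H10-C10 and H10-C4 are about equally far along at the transition state.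

What about the chain? The saddle structure has a C10-C9 bond order of 1.26 at the transition state and a C8-C3 bond order of 1.40. The two bonds on their way to single bonds show a C9-C8 bond order of 1.50 and an N2-C4 bond order of 1.23.

Does H10 take on charge in transit? The calculation has H10 with a charge of 0.13 e at the reactant end of the path and H10 with a charge of 0.14 e at the transition state.

Where does this structure sit between ylide and amine? The two forming and breaking bonds have made 28% of their change in bond order on average, and the saddle point is early. Is there an intermediate to look for along the way? The path runs in one stage.

That brings us back to the hurdle. Unless the sentence names something else, read every energy as free energy (harmonic, 1 atm) at ωB97M-V/def2-TZVP on geometries from B3LYP-D3(BJ)/def2-SVP in the gas phase and every barrier as measured from the minimum at the reactant end of the path. In the calculation, the climb from the ylide comes out as a barrier of 3.9 kcal/mol in free energy (harmonic, 1 atm) above the minimum at the reactant end of the path at ωB97M-V/def2-TZVP//B3LYP-D3(BJ)/def2-SVP in the gas phase. The step closes with a -31.1 kcal/mol reaction energy in free energy (harmonic, 1 atm) between the minima at the two ends of the path at ωB97M-V/def2-TZVP//B3LYP-D3(BJ)/def2-SVP in the gas phase.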